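Which bonds have to be made and broken in `C[C:1]1=[CH:8][C@@H:3](C2CC2)[O:9]1>>C[C:1](/[CH:8]=[CH:3]/C1CC1)=[O:9]`? Put the two sides next to each other and read off the labels. O9-C3 breaks. O9-C1 rises to a double bond. C8-C3 rises to a double bond. C1-C8 drops to a single bond. Now count what that comes to: one bond breaks, and no bond forms between atoms that were apart. The other three changes happen on bonds that exist on both sides of the arrow.

What do you start from? The reactant `C[C:1]1=[CH:8][C@@H:3](C2CC2)[O:9]1` holds a four-membered ring of three carbons and one oxygen, with a double bond inside the ring. Where does each group sit? C1 carries the methyl group and is joined to both C8 and O9. C8 carries one hydrogen and stands between C1 and C3. C3 carries a hydrogen and the cyclopropyl group, and it closes the ring through O9.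

What do you end with? The product `C[C:1](=[O:9])/[CH:8]=[CH:3]/C1CC1` is an open chain, and the four-membered ring is gone. Where does the oxygen end up? O9 is a ketone oxygen on C1 alone. C8 and C3 are the two carbons of an alkene drawn trans, with the cyclopropyl group on C3. C3 is a stereocentre in the reactant as drawn, and in the product it is an alkene carbon.

Notice what stays put. The methyl group remains on C1, no hydrogen moves, and the cyclopropyl ring comes through with all its bonds intact. No atom enters or leaves, so reactant and product are isomers.

How high is the barrier to this ring opening? Energies are electronic, at B3LYP-D3(BJ)/def2-SVP; the barrier is counted from the minimum at the reactant end of the path; each number in a solvent rests on single points at the gas-phase geometries and is set against the gas phase; 0.5 kcal/mol or less counts as about the same. The calculation gives this ring opening a barrier of 19.8 kcal/mol in the gas phase. In acetonitrile the conductor-like model lowers the barrier by 2.1 kcal/mol and SMD lowers it by 1.7 kcal/mol. In toluene the conductor-like model lowers the barrier by 1.1 kcal/mol and SMD lowers it by 0.9 kcal/mol. Acetonitrile leaves the barrier 1.0 kcal/mol below where toluene leaves it, both in the conductor-like model. The charges are IAO charges. The labelled atoms are the ring atoms C1, C8, C3 and O9 of the reactant as drawn: O9-C3 breaks, O9-C1 and C8-C3 each rise to a double bond, and C1-C8 drops to a single bond. At the transition state the labelled atoms bear 0.17 e more charge, signs aside, than at the reactant end of the path. In every 100 steps computed alike whose labelled atoms bear over 0.10 e more charge, signs aside, at the transition state, acetonitrile in the conductor-like model lowers the barrier in 64, raises it in 16 and leaves it about the same in 20: this step belongs to the 64 with the lower barrier; in SMD acetonitrile lowers this step's barrier.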